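Let us put `N[C:2]1=[CH:5][C:9](=O)[CH2:7]1` on the board and read what is drawn. It is a four-membered ring of C2, C5, C9 and C7. C2 carries the amino group and is double-bonded to C5, which bears one hydrogen. C9 is the carbonyl carbon, and C7 is the methylene carbon that joins C9 back to C2. The nitrogen is therefore linked through the C2-C5 double bond to the carbonyl group.

The product is `N[C:2]([CH:5]=[C:9]=O)=[CH2:7]`, an open chain. The ring bond C7-C9 breaks. C7-C2 rises to a double bond, C2-C5 drops to a single bond, and C9-C5 rises to a double bond. C9 now holds two double bonds, one to C5 and one to oxygen, and C7 is a terminal methylene end. No hydrogen changes its place, and all four ring atoms take part.

What would we say from the drawing alone? The forecaster reasoned that nothing migrates and that no intermediate could be accommodated, so it expected a single pass over one transition state. The forecaster thought the link from the amino group to the carbonyl group stabilises the ring compound. It reasoned that this stabilisation would be partly given up on the way to the top, so the barrier should lie above that of a ring without the amino group. The forecaster assumed a mildly uphill opening, and it expected a transition state at an intermediate stretch of the breaking bond.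

Now we walk the path, and we need two conventions. On energies, what follows is electronic energy at B3LYP-D3(BJ)/def2-SVP in the gas phase wherever nothing else is named, with each barrier counted from the minimum at the reactant end of the path. On the bonds, by bond order is meant the Wiberg bond order in the IAO basis.

We start at the reactant end and keep our eyes on the bond between the methylene carbon and the carbonyl carbon: at 4% of the stretch of the path in which the bonds change the electronic energy at B3LYP-D3(BJ)/def2-SVP in the gas phase is 6.6 kcal/mol above the minimum at the reactant end of the path, with C7-C9 at 1.69 Å (bond order 0.84).

Where does the top lie? The calculation says that the transition state lies at 58% of the stretch of the path in which the bonds change. On its position, the blind forecast that the transition state would be central holds: judged by how far the bond changes have come, the transition state is central.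

How high is it? For the path's own level the calculation gives a barrier of 23.1 kcal/mol in electronic energy above the minimum at the reactant end of the path at B3LYP-D3(BJ)/def2-SVP in the gas phase. On the same geometries the second level gives a barrier of 25.6 kcal/mol in electronic energy above the minimum at the reactant end of the path at ωB97M-V/def2-TZVP//B3LYP-D3(BJ)/def2-SVP in the gas phase. On the height, the blind forecast of 30.0 kcal/mol for the barrier in electronic energy above the minimum at the reactant end of the path at B3LYP-D3(BJ)/def2-SVP in the gas phase came out 6.9 kcal/mol too high.

Past the top we look at the same pair of carbons once again, now near the product end, and ask what is left between them: at 96% of the stretch of the path in which the bonds change the electronic energy at B3LYP-D3(BJ)/def2-SVP in the gas phase is 14.3 kcal/mol above the minimum at the reactant end of the path, with C7-C9 at 2.52 Å (bond order 0.10).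

The remaining question is the shape of the whole walk from ring to chain, and here the blind forecast that the path would run in one stage holds: the path has a single stage.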